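`C[Si:7](C)(C)[O:5]/[CH:3]=[CH:2]\[CH:8]=[N:6]\C(F)F`

On the left-hand structure a trimethylsilyl group sits on O5 and a difluoromethyl group sits on N6, at opposite ends of a short carbon chain: `C[Si:7](C)(C)[O:5]/[CH:3]=[CH:2]\[CH:8]=[N:6]\C(F)F>>C[Si:7](C)(C)[N:6](C(F)F)/[CH:8]=[CH:2]\[CH:3]=[O:5]`. O5 is joined to C3, C3 is double-bonded to C2, C2 is joined to C8, and C8 is double-bonded to N6. On the right the silyl group stands on N6 beside the difluoromethyl group, and O5 is now an aldehyde oxygen on C3.

The step drawn here, read from left to right, is a 1,5-shift of a silyl group from oxygen to nitrogen.

The N6-Si7 bond forms and the O5-Si7 bond breaks. C8-C2 rises to a double bond, C3-O5 rises to a double bond, N6-C8 drops to a single bond and C2-C3 drops to a single bond.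

From these structures one would expect silicon to reach across the chain and hold both O5 and N6 at the saddle point. The forecaster reasoned that the carbon chain would only shift its double bonds and that silicon would tolerate the extra coordination. It expected the difluoromethyl group to make N6 a poorer nucleophile toward silicon and so to add to the barrier. The forecaster thought the change from imine to conjugated aldehyde carbonyl should be favourable. It reasoned that silicon would bind oxygen more strongly than nitrogen and that the difluoromethyl group would weaken the new silicon-nitrogen bond further. It concluded that the lost silicon-oxygen bond should outweigh the carbonyl gain and that the step should cost energy overall.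

Now for what a chemist would want to quote. The level is ωB97M-V/def2-TZVP//B3LYP-D3(BJ)/def2-SVP in the gas phase and the energies are given in electronic energy, unless something else is named; a barrier is counted from the reactant at its lowest located minimum.

The calculation places the silyl transfer at a 12.3 kcal/mol barrier in electronic energy above the reactant at its lowest located minimum at ωB97M-V/def2-TZVP//B3LYP-D3(BJ)/def2-SVP in the gas phase. The blind forecast of 24.0 kcal/mol for the barrier in electronic energy above the reactant at its lowest located minimum at ωB97M-V/def2-TZVP//B3LYP-D3(BJ)/def2-SVP in the gas phase lies 11.7 kcal/mol over the calculated value.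

That bare figure is only the starting point. With zero-point energy included, the step shows a 12.9 kcal/mol barrier in electronic energy with zero-point energy above the reactant at its lowest located minimum at ωB97M-V/def2-TZVP//B3LYP-D3(BJ)/def2-SVP in the gas phase. Going from electronic energy to electronic energy with zero-point energy at B3LYP-D3(BJ)/def2-SVP in the gas phase moves the barrier, counted from the reactant at its lowest located minimum, by 0.6 kcal/mol, which counts as about the same. Enthalpy gives an 11.9 kcal/mol barrier in enthalpy above the reactant at its lowest located minimum at ωB97M-V/def2-TZVP//B3LYP-D3(BJ)/def2-SVP in the gas phase.

The free energy of activation is the gap in free energy between the reactant and the saddle point, the quantity a chemist uses to judge how fast a step runs. The harmonic treatment gives a 15.3 kcal/mol barrier in free energy (harmonic, 1 atm) above the reactant at its lowest located minimum at ωB97M-V/def2-TZVP//B3LYP-D3(BJ)/def2-SVP in the gas phase. Going from electronic energy to free energy (harmonic, 1 atm) at B3LYP-D3(BJ)/def2-SVP in the gas phase raises the barrier, counted from the reactant at its lowest located minimum, by 3.0 kcal/mol. Handling the low modes after Grimme brings a 14.4 kcal/mol barrier in free energy (low modes after Grimme, 1 atm) above the reactant at its lowest located minimum at ωB97M-V/def2-TZVP//B3LYP-D3(BJ)/def2-SVP in the gas phase. The change of standard state comes next, with a 15.3 kcal/mol barrier in free energy (harmonic, 1 M) above the reactant at its lowest located minimum at ωB97M-V/def2-TZVP//B3LYP-D3(BJ)/def2-SVP in the gas phase. The Grimme treatment on that same standard state shows a 14.4 kcal/mol barrier in free energy (low modes after Grimme, 1 M) above the reactant at its lowest located minimum at ωB97M-V/def2-TZVP//B3LYP-D3(BJ)/def2-SVP in the gas phase.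

That leaves the question of where the step leads. The path ends on a reaction energy of 2.7 kcal/mol in electronic energy between the minima at the two ends of the path at ωB97M-V/def2-TZVP//B3LYP-D3(BJ)/def2-SVP in the gas phase. The geometry method shows a reaction energy of 2.4 kcal/mol in electronic energy between the minima at the two ends of the path at B3LYP-D3(BJ)/def2-SVP in the gas phase. The two molecules on their own show a reaction energy of 3.7 kcal/mol in electronic energy between the separate, relaxed molecules of the two sides at ωB97M-V/def2-TZVP//B3LYP-D3(BJ)/def2-SVP in the gas phase. The blind forecast of 4.0 kcal/mol for the reaction energy in electronic energy between the separate, relaxed molecules of the two sides at ωB97M-V/def2-TZVP//B3LYP-D3(BJ)/def2-SVP in the gas phase lies 0.3 kcal/mol over the calculated value and counts as a hit.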